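`COC(=O)[C@H:9]1[CH2:5][C:1](=O)[O:2]1`

Study notes, ring fragmentation. Read the drawing before anything else. C9 carries the methyl ester group and one hydrogen. C5, bonded to C9, is a plain methylene. C1 carries the exocyclic carbonyl oxygen and is bonded to C5 and O2, and O2 closes the ring back to C9. So the ring as drawn has four atoms: C9, C5, C1 and O2. The ester group stays outside that ring, on C9. The whole step is `COC(=O)[C@H:9]1[CH2:5][C:1](=O)[O:2]1>>COC(=O)[CH:9]=[CH2:5].O=[C:1]=[O:2]`.

Two ring bonds break, C5-C1 and C9-O2. C5-C9 rises to a double bond, and O2-C1 rises to a double bond. The products are `C=CC(=O)OC` and `O=C=O`. In the transition state, the carbonyl group of the methyl ester is s-cis to the forming C5-C9 double bond.

What might one forecast from this alone? The forecaster reasoned that both cleavages would belong to one elementary step. It concluded that the path would run in one stage with one transition state and no intermediate. The forecaster thought that the carbon-oxygen bond would be the weaker and more polarizable of the two ring bonds. It expected C9-O2 to stretch first and C5-C1 to finish breaking only past the saddle point. The forecaster reasoned that both ring bonds would have to lengthen substantially before the formation of carbon dioxide was felt. It concluded that the transition state would be late. The forecaster inferred the height of the barrier from how readily such rings would lose carbon dioxide on heating. It thought that the ester group would bring that height down a bit by spreading charge, though that reason is probably mistaken: an ester is an acceptor, ill suited to spreading the positive charge that early C9-O2 cleavage would leave on C9.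

Now the path, with the conventions noted for later. Unless something else is named, an energy here is an electronic energy at B3LYP-D3(BJ)/def2-SVP in the gas phase, and a barrier is counted from the minimum at the reactant end of the path. The bond orders are of Wiberg's kind, in the IAO basis.

Look at the two ring bonds close to the reactant end of the stretch. At 4% of the stretch of the path in which the bonds change the electronic energy at B3LYP-D3(BJ)/def2-SVP in the gas phase is 10.1 kcal/mol above the minimum at the reactant end of the path, with C5-C1 at 1.53 Å (bond order 0.93), C9-O2 at 1.69 Å (0.81).

Next stop is the saddle point, and the question is where it sits on the stretch. The transition state lies at 56% of the stretch of the path in which the bonds change. On its position: the blind forecast that the transition state would be late does not hold: judged by how far the bond changes have come, the transition state is central.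

How high is that saddle point? The calculation gives a barrier in electronic energy above the minimum at the reactant end of the path at B3LYP-D3(BJ)/def2-SVP in the gas phase that comes to 38.7 kcal/mol. Beside it stands a barrier in electronic energy above the minimum at the reactant end of the path at ωB97M-V/def2-TZVP//B3LYP-D3(BJ)/def2-SVP in the gas phase that comes to 44.6 kcal/mol. The blind forecast of 38.0 kcal/mol for the barrier in electronic energy above the minimum at the reactant end of the path at B3LYP-D3(BJ)/def2-SVP in the gas phase came out 0.7 kcal/mol too low, which counts as a hit.

Do the two ring bonds change together or one after the other? Each has its own midpoint on the stretch to compare. C9-O2 reaches half of its change at 42% of the stretch of the path in which the bonds change, and C5-C1 reaches half of its change at 59% of that stretch. The saddle point itself gives a second thing to compare. At the transition state, C9-O2 is further along than C5-C1. The blind forecast that C9-O2 would change before C5-C1 along the path has the numbers leaning for it: they put C9-O2 ahead, though not by enough on every measure for a firm call.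

Past the saddle point, the same two ring bonds are the ones to watch on the way to the product end. At 72% of the stretch of the path in which the bonds change the electronic energy at B3LYP-D3(BJ)/def2-SVP in the gas phase is 31.6 kcal/mol above the minimum at the reactant end of the path, with C5-C1 at 1.96 Å (bond order 0.27), C9-O2 at 2.18 Å (0.06).

Last item for these notes, the overall shape of the path: the blind forecast that the path would run in one stage holds: along the path the bonds change in one stage.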